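The bonds that have to be made and broken are read off the named atoms of `C[C:5](C)([CH2:3]CC#N)[N+:4](C)(C)[O-:2]>>C[C:5](C)=[CH:3]CC#N.C[N:4](C)[OH:2]`. As drawn, from left to right, this step is a Cope elimination. The reactant `C[C:5](C)([CH2:3]CC#N)[N+:4](C)(C)[O-:2]` is a tertiary amine oxide: N4 carries two methyl groups and a formal positive charge, and O2, bonded to N4 alone, carries a formal negative charge. N4 is also bonded to C5, a quaternary carbon that bears two methyl groups and C3. C3 is a methylene carbon, holding H3, a second hydrogen and a cyanomethyl group. In the same step H3-O2 forms, H3-C3 breaks, C5-N4 breaks, and C3-C5 rises to a double bond. The products are the alkene `C[C:5](C)=[CH:3]CC#N`, in which the new double bond joins C5, bearing two methyl groups, to C3, bearing one hydrogen and the cyanomethyl group, and the neutral dimethylhydroxylamine `C[N:4](C)[OH:2]`, in which O2 bears the former H3 and the formal charges on N4 and O2 are gone. On geometries from B3LYP-D3(BJ)/def2-SVP throughout: electronic energies in the gas phase, with barriers from the reactant at its lowest located minimum. +10.2 kcal/mol: by so much this step's barrier moves from B3LYP-D3(BJ)/def2-SVP, 15.5 kcal/mol, to ωB97M-V/def2-TZVP, 25.7 kcal/mol. The median move among 81 steps of its class computed alike is +9.1 kcal/mol; eight of ten of those steps lie between +4.9 kcal/mol and +12.0 kcal/mol: this step lies inside that span. On a next step computed alike the B3LYP-D3(BJ)/def2-SVP barrier and the class's median together estimate the barrier that ωB97M-V/def2-TZVP would give, allowance 4.2 kcal/mol: in the class itself that held for eight of ten or more of the steps. This step's own two misses: 10.2 kcal/mol with nothing added, 1.1 kcal/mol with the median added (24.6 kcal/mol against 25.7 kcal/mol); the second is within the allowance. This step is itself among the 81 steps counted.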